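Which bonds have to be made and broken in `Brc1ccc([CH2:9][OH:5])cc1.C1CC1[N:3]=[CH2:7]>>Brc1ccc([CH:9]=[O:5])cc1.C1CC1[NH:3][CH3:7]`, and what stands at each reacting atom? The step drawn here, read from left to right, is an uncatalysed transfer of two hydrogens from an alcohol to an imine. Two bonds form, H9-C7 and H5-N3, and two break, H9-C9 and O5-H5. The alcohol `[OH:5][CH2:9]c1ccc(Br)cc1` is a benzene ring with bromine at one position and, para to it, the carbon C9. C9 bears the hydroxyl oxygen O5, the hydrogen H9, a second hydrogen and the ring carbon, and O5 bears H5. The imine `[CH2:7]=[N:3]C1CC1` has a methylene end, C7, with two hydrogens, doubly bonded to N3, and N3 carries a cyclopropyl group, a three-membered carbon ring, as its one further substituent. The two hydrogens that change hands stand on adjacent atoms, O5 and C9, and their new partners are also adjacent, N3 and C7. C9-O5 rises to a double bond and C7-N3 drops to a single bond. In the aldehyde `[O:5]=[CH:9]c1ccc(Br)cc1`, C9 bears one hydrogen beside O5; in the secondary amine `[CH3:7][NH:3]C1CC1`, N3 bears the former H5 and C7 is a methyl carbon holding the former H9. One level throughout, B3LYP-D3(BJ)/def2-SVP, gas phase, geometries and harmonic frequencies included; in this class two molecules meet at the saddle point; each barrier is taken from the separated molecules. Zero-point energy is what a molecule's vibrations keep at absolute zero; a barrier takes in its change from starting point to saddle point. With zero-point energy the barrier of this step reads 14.6 kcal/mol, in electronic energy 17.1 kcal/mol: they differ by the correction, -2.5 kcal/mol. The class is counted over 188 steps: their median correction is -1.7 kcal/mol, and four in five of them fall between -2.2 kcal/mol and -1.0 kcal/mol; the step told here lies under that range. On a further step of the class take 1.7 kcal/mol off the electronic barrier and keep a margin of 0.7 kcal/mol: that held in at least four of five counted steps. Checked on this step itself: 15.4 kcal/mol from the rule, 14.6 kcal/mol from the calculation, a distance of 0.8 kcal/mol, outside the margin. This step's electronic barrier is better taken from ωB97M-V/def2-TZVP, which on the same geometries gives 27.7 kcal/mol.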